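What happens in this step, bond by bond, and how high is its barrier?

Start with the groups on the reacting atoms in `CO[C:8](=[CH2:9])[CH-:6][N+:3](C)=[CH2:5]>>CO[C:8]1=[CH:6][N:3](C)[CH2:5][CH2:9]1`: a methoxy group stands on C8 and a methyl group on N3. The step drawn here, read from left to right, is a 1,5-electrocyclisation of a C-vinyl azomethine ylide.

The reactant is one open-chain molecule, and the atoms that react run in the order C9, C8, C6, N3, C5. Both ends of that chain are methylene groups. C9 is joined to C8 by a double bond, and C5 is joined to N3 by a double bond. The two atoms in the middle of the chain with a charge are neighbours: C6 bears one hydrogen and the formal negative charge, and N3 bears the formal positive charge. The molecule as a whole is neutral.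

Now the bonds. The two chain ends, C5 and C9, have no bond between them in the reactant, and C5-C9 forms; this is the one new bond of the step. C8-C9 drops to a single bond. N3-C5 drops to a single bond as well. C6-C8 rises to a double bond. Nothing leaves the molecule, and no hydrogen changes its place: the methoxy group stays on C8, the methyl group stays on N3, and C6 keeps its hydrogen.

The product is neutral at every atom: a five-membered ring of four carbons and one nitrogen, closed by C5-C9, with its one double bond between C6 and C8.

Both barriers are electronic energies in the gas phase, counted from the reactant at its lowest located minimum, on geometries from B3LYP-D3(BJ)/def2-SVP. This step's barrier is 13.5 kcal/mol at M06-2X/def2-TZVP and 11.5 kcal/mol at ωB97M-V/def2-TZVP: it moves by -2.0 kcal/mol. The 93 steps of its class computed alike show -1.6 kcal/mol in the median for that change, eight of ten between -2.4 kcal/mol and -1.4 kcal/mol: this step lies inside that span. For a next step of this class computed alike: add the class's median to the barrier at M06-2X/def2-TZVP and allow for 0.8 kcal/mol: in eight of ten or more of these steps the sum lay that near the barrier at ωB97M-V/def2-TZVP. For this step too the sum came within the allowance: 11.9 kcal/mol, 0.4 kcal/mol from its barrier at ωB97M-V/def2-TZVP; without the median added the miss is 2.0 kcal/mol; this step is one of the 93 steps counted.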